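Bonds to track in `C=[C:6]1[O:5][C:4](=O)[C@@:3]1(C)c1ccncc1>>C=[C:6]=[C:3](C)c1ccncc1.O=[C:4]=[O:5]`: C3-C4 breaks and O5-C6 breaks. C3-C6 rises to a double bond, and C4-O5 rises to a double bond, in the same step. As drawn, from left to right, this step is a loss of carbon dioxide from a 4-alkylidene beta-lactone to an allene. The left side is a four-membered ring of three carbons and one oxygen, with a methylene end on one ring carbon, a methyl group and a pyridine ring together on another, and a carbonyl oxygen on the third.

Note to self: the saddle point stays one and the same saddle point all through these notes. How high does it stand above the left side? What becomes of that height when it is quoted as another kind of energy? And where does the count start?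

Convention before any number: unless something else is named, an energy here is an electronic energy at ωB97M-V/def2-TZVP on geometries from B3LYP-D3(BJ)/def2-SVP in the gas phase, and a barrier is counted from the reactant at its lowest located minimum. The bare electronic energy is the place to begin, and the step has a barrier of 49.9 kcal/mol in electronic energy above the reactant at its lowest located minimum at ωB97M-V/def2-TZVP//B3LYP-D3(BJ)/def2-SVP in the gas phase.

What happens with zero-point energy? The step then has a barrier of 47.0 kcal/mol in electronic energy with zero-point energy above the reactant at its lowest located minimum at ωB97M-V/def2-TZVP//B3LYP-D3(BJ)/def2-SVP in the gas phase. As a shift, going from electronic energy to electronic energy with zero-point energy at B3LYP-D3(BJ)/def2-SVP in the gas phase lowers the barrier, counted from the reactant at its lowest located minimum, by 2.9 kcal/mol.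

Enthalpy is next on the ladder. The enthalpy of activation is the difference in enthalpy between the transition state and the reactant. For this step the calculation has a barrier of 47.4 kcal/mol in enthalpy above the reactant at its lowest located minimum at ωB97M-V/def2-TZVP//B3LYP-D3(BJ)/def2-SVP in the gas phase. Seen as a shift, going from electronic energy to enthalpy at B3LYP-D3(BJ)/def2-SVP in the gas phase lowers the barrier, counted from the reactant at its lowest located minimum, by 2.5 kcal/mol.

Free energy comes after that, with the harmonic treatment to begin with: the step has a barrier of 46.6 kcal/mol in free energy (harmonic, 1 atm) above the reactant at its lowest located minimum at ωB97M-V/def2-TZVP//B3LYP-D3(BJ)/def2-SVP in the gas phase. The matching shift: going from electronic energy to free energy (harmonic, 1 atm) at B3LYP-D3(BJ)/def2-SVP in the gas phase lowers the barrier, counted from the reactant at its lowest located minimum, by 3.3 kcal/mol.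

And the low modes? With the Grimme treatment the step has a barrier of 46.8 kcal/mol in free energy (low modes after Grimme, 1 atm) above the reactant at its lowest located minimum at ωB97M-V/def2-TZVP//B3LYP-D3(BJ)/def2-SVP in the gas phase. Here, going from electronic energy to free energy (low modes after Grimme, 1 atm) at B3LYP-D3(BJ)/def2-SVP in the gas phase lowers the barrier, counted from the reactant at its lowest located minimum, by 3.1 kcal/mol.

What does the standard state do? The harmonic treatment now has a barrier of 46.6 kcal/mol in free energy (harmonic, 1 M) above the reactant at its lowest located minimum at ωB97M-V/def2-TZVP//B3LYP-D3(BJ)/def2-SVP in the gas phase. The Grimme treatment has a barrier of 46.8 kcal/mol in free energy (low modes after Grimme, 1 M) above the reactant at its lowest located minimum at ωB97M-V/def2-TZVP//B3LYP-D3(BJ)/def2-SVP in the gas phase. As shifts, going from electronic energy to free energy (harmonic, 1 M) at B3LYP-D3(BJ)/def2-SVP in the gas phase lowers the barrier, counted from the reactant at its lowest located minimum, by 3.3 kcal/mol, and going from electronic energy to free energy (low modes after Grimme, 1 M) at B3LYP-D3(BJ)/def2-SVP in the gas phase lowers the barrier, counted from the reactant at its lowest located minimum, by 3.1 kcal/mol.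

Now the starting point. The left side of the drawing holds one molecule. Where else can the count begin? The step also has a barrier of 49.9 kcal/mol in electronic energy above the minimum at the reactant end of the path at ωB97M-V/def2-TZVP//B3LYP-D3(BJ)/def2-SVP in the gas phase.

Where does the step lead? The step has a reaction energy in electronic energy between the minima at the two ends of the path at ωB97M-V/def2-TZVP//B3LYP-D3(BJ)/def2-SVP in the gas phase that comes to -5.6 kcal/mol. It also has a reaction energy in electronic energy between the minima at the two ends of the path at B3LYP-D3(BJ)/def2-SVP in the gas phase that comes to -8.6 kcal/mol.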